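`Cl[C:6]#[N+:2][O-:7].CC(=O)/[CH:1]=[CH:4]/N(C)C`

Note to self, drawing first, groups on the reacting atoms. Chlorine sits on C6, an acetyl group on C1 and a dimethylamino group on C4, and the reaction as drawn is `Cl[C:6]#[N+:2][O-:7].CC(=O)/[CH:1]=[CH:4]/N(C)C>>CC(=O)[C@H:1]1[C:6](Cl)=[N:2][O:7][C@@H:4]1N(C)C`. The step drawn here, read from left to right, is a 1,3-dipolar cycloaddition of a nitrile oxide to an alkene.

The nitrile oxide is `Cl[C:6]#[N+:2][O-:7]`: a chain of three reacting atoms, C6, N2 and O7, with a triple bond between C6 and N2, a formal plus on N2 and a formal minus on O7. Chlorine is the one substituent on that chain, bonded to C6. The alkene is `CC(=O)/[CH:1]=[CH:4]/N(C)C`: C1 and C4 are joined by a double bond drawn trans, and each carries one hydrogen. The carbonyl carbon of the acetyl group is bonded directly to C1. The nitrogen of the dimethylamino group is bonded directly to C4, and it carries two methyl groups. None of the atoms in these two groups has a label, and neither group has a bond on the list of changes.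

Two bonds form between the partners: C6-C1 joins the chlorine-bearing carbon to the acetyl-bearing carbon, and O7-C4 joins the oxygen to the amine-bearing carbon. C6-N2 drops to a double bond, and C1-C4 drops to a single bond. At the transition state the reacting atoms make a ring of five atoms, and the carbonyl of the acetyl group is s-cis to the reacting C1-C4 bond.

The product is `CC(=O)[C@H:1]1[C:6](Cl)=[N:2][O:7][C@@H:4]1N(C)C`, with a new ring running through C1, C6, N2, O7 and C4. C6 now bears chlorine, C1 and a double bond to N2. C1 and C4 are stereocentres, still bearing the acetyl and dimethylamino groups, and N2 and O7 carry no formal charge.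

Counted from the complex of the two partners: electronic energies, gas phase, geometries from B3LYP-D3(BJ)/def2-SVP throughout. From the separated molecules this step's barrier at B3LYP-D3(BJ)/def2-SVP reads 0.3 kcal/mol; they first bind to a complex 8.9 kcal/mol below them, and from that complex the barriers here are counted. Keep basis-set superposition in mind: with a double-zeta basis, partners that sit close use each other's basis functions, so the complex and the saddle point both come out a few kcal/mol too low relative to the separated molecules. The barrier of this step: 9.2 kcal/mol at B3LYP-D3(BJ)/def2-SVP; 13.7 kcal/mol at ωB97M-V/def2-TZVP; the move, +4.5 kcal/mol. Its class, 1,474 steps computed alike, has a median of +2.7 kcal/mol for that change, with eight of ten from +1.7 kcal/mol to +3.5 kcal/mol: this step lies over the upper end of that span. Add the class's median to a barrier at B3LYP-D3(BJ)/def2-SVP: in eight of ten or more of these steps the sum lay within 1.0 kcal/mol of the barrier at ωB97M-V/def2-TZVP; on a next step of the class allow for as much. This step's own sum, 11.9 kcal/mol, misses its barrier at ωB97M-V/def2-TZVP by 1.8 kcal/mol: more than the allowance; taken as it is, the barrier at B3LYP-D3(BJ)/def2-SVP misses that at ωB97M-V/def2-TZVP by 4.5 kcal/mol; this step is itself among the 1,474 steps counted.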